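`COC(=O)c1ccc([C:6](=[CH2:3])[CH2:2][Se@:8](C)=[O:5])cc1>>COC(=O)c1ccc([C:6]([CH2:3][O:5][Se:8]C)=[CH2:2])cc1`

`CC(C)(C)O[C:6](=[CH2:3])[CH2:2][Se@@:8](C)=[O:5]>>CC(C)(C)O[C:6]([CH2:3][O:5][Se:8]C)=[CH2:2]`

Taken from left to right as drawn, each of the two reactions is a [2,3]-sigmatropic rearrangement of an allylic sulfoxide or selenoxide (the Mislow-Evans type).

The single change between the two structures is the group on C6: a 4-(methoxycarbonyl)phenyl group in the 4-(methoxycarbonyl)phenyl member, a tert-butoxy group in the tert-butoxy member. The reacting atoms carry the same labels in both members. On the left-hand side of each reaction stands an allylic selenoxide, in which the methylene carbon C2 links C6 to Se8, C3 is a terminal methylene carbon on C6, and O5 is a terminal atom on Se8. On the right-hand side stands an isomer with an open chain from C3 through O5 to Se8, and C2 is now the terminal methylene carbon. The new bond of the right-hand side is C3-O5, and C2-Se8 is lost. In the drawing, C6-C2 rises to a double bond, C3-C6 drops to a single bond, and Se8-O5 drops to a single bond. The changed group is bonded directly to C6 on both sides, so it sits on an atom whose bonds change, and next to C2 and C3. In the tert-butoxy member, the oxygen of the group is the atom on C6, and the tertiary carbon lies one atom further off. In the 4-(methoxycarbonyl)phenyl member, a ring carbon is the atom on C6, and the ester group lies further off, at the para position of the ring.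

The level B3LYP-D3(BJ)/def2-SVP and the gas phase are common to the four reaction energies; either member's reaction energy is a difference between the reactant and the product, each at its lowest located minimum: right-hand side less left-hand side; lower means further towards the negative; at 1.0 kcal/mol or less apart, two reaction energies are too close to call; structures are not part of the comparison: reactants and products are those of B3LYP-D3(BJ)/def2-SVP, and so are the harmonic frequencies; the conditions behind a free energy are an ideal gas at 1 atm for each molecule, and 298.15 K.

The reaction energies in electronic energy are -19.5 kcal/mol (the 4-(methoxycarbonyl)phenyl member) and -16.8 kcal/mol (the tert-butoxy member); the two differ by 2.7 kcal/mol, with the 4-(methoxycarbonyl)phenyl member the lower.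

In free energy the 4-(methoxycarbonyl)phenyl member shows a reaction energy of -18.3 kcal/mol, the tert-butoxy member one of -16.3 kcal/mol; the difference comes to 2.0 kcal/mol, and the lower value belongs to the 4-(methoxycarbonyl)phenyl member.

Run the tert-butoxy member's reaction forwards and the 4-(methoxycarbonyl)phenyl member's backwards, on paper: the energy of that exchange is the tert-butoxy member's reaction energy less the 4-(methoxycarbonyl)phenyl member's.

Between electronic energy and free energy the shifts in reaction energy are +1.2 kcal/mol for the 4-(methoxycarbonyl)phenyl member, +0.5 kcal/mol for the tert-butoxy member; that takes the difference from +2.7 kcal/mol to +2.0 kcal/mol: a change of 0.7 kcal/mol.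

For this class the count runs over 66 pairs, which draw on 59 reactions: this change of the kind of energy shifts a reaction energy by 0.5 kcal/mol and the difference within a pair by 0.5 kcal/mol, median sizes; in eight pairs out of ten the difference changes by at most 0.9 kcal/mol; of 39 pairs with a lower member in electronic energy, that member is still the lower in free energy in 33, the other one in none, and the call is too close in 6; the pairs counted for the class include this pair.

For one more pair from the class, take the difference as it stands in electronic energy and use that value in free energy: eight pairs out of ten stay within 0.9 kcal/mol; in 33 of the 39 ranked pairs the lower member stays the same; for a single reaction energy the median shift, 0.5 kcal/mol, is not above the 0.5 kcal/mol by which a difference changes; agreement between the two settings is counted; the accuracy of the harmonic treatment is a separate matter.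

In this pair the difference changes by 0.7 kcal/mol, within the rule's 0.9 kcal/mol; the 4-(methoxycarbonyl)phenyl member stays the lower member, in electronic energy and in free energy.

How often such an estimate holds was counted on some computed cases of the class; for further cases it may hold less often.

With the geometries unchanged, a better level, ωB97M-V/def2-TZVP, gives electronic reaction energies of -14.2 kcal/mol for the 4-(methoxycarbonyl)phenyl member and -12.8 kcal/mol for the tert-butoxy member. In free energy, by the same corrections as above, they become -13.0 kcal/mol for the 4-(methoxycarbonyl)phenyl member and -12.3 kcal/mol for the tert-butoxy member, so there the two reaction energies are too close to rank.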